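`CC(=O)[C:7]#[N+:2][S-:8].C1C[C:5](=[O:6])C1`

What has to happen for the bonds C7-C5 and S8-O6 to be made in `CC(=O)[C:7]#[N+:2][S-:8].C1C[C:5](=[O:6])C1>>CC(=O)[C:7]1=[N:2][S:8][O:6][C:5]12CCC2`, and what do the drawn structures carry at the reacting atoms? As drawn, from left to right, this step is a 1,3-dipolar cycloaddition of a nitrile sulfide to a carbonyl group. This way round is one of two ways in which these two partners could add; calculation alone does not settle which way such partners take in an experiment. Two bonds form, C7-C5 and S8-O6, and none breaks outright. C5-O6, the carbonyl double bond of the ketone, drops to a single bond. C7-N2 is drawn triple in the nitrile sulfide and double in the product. The nitrile sulfide is an open chain of C7, N2 and S8, with a formal positive charge on N2 and a formal negative charge on S8. C7 bears an acetyl group, and S8 is the terminal atom of the chain. The ketone is cyclobutanone, a four-membered carbon ring in which C5 carries O6 and is bonded to two ring methylene groups. New in the product is a five-membered ring of C7, N2, S8, O6 and C5, with N2 and S8 formally neutral. C5 is now a spiro centre, shared by this ring and the four-membered ring. Both barriers are electronic energies in the gas phase, counted from the separated molecules, on geometries from B3LYP-D3(BJ)/def2-SVP. -1.2 kcal/mol: by so much this step's barrier moves from M06-2X/def2-TZVP, 20.8 kcal/mol, to ωB97M-V/def2-TZVP, 19.6 kcal/mol. In its class the 52 steps computed alike have a median move of -1.9 kcal/mol; the middle eight tenths reach from -2.4 kcal/mol to -1.4 kcal/mol: this step lies over the upper end of that span. The class's median added to the barrier at M06-2X/def2-TZVP estimates the barrier at ωB97M-V/def2-TZVP for a next step computed alike, 0.5 kcal/mol being the allowance: for eight of ten or more of the counted steps the allowance was enough. Left as they are, this step's two barriers are 1.2 kcal/mol apart; counting the median in, the sum is 18.9 kcal/mol, the distance 0.7 kcal/mol: outside the allowance. None of the 52 steps counted is this step.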